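`O=c1o[cH:4][cH:5][cH:3][cH:9]1.c1coc([C:8]#[CH:1])n1>>O=C1O[C@@H:4]2[CH:5]=[CH:3][C@H:9]1[C:8](c1ncco1)=[CH:1]2`

`O=c1o[cH:4][cH:5][cH:3][cH:9]1.[CH:8]#[CH:1]>>O=C1O[C@H:4]2[CH:5]=[CH:3][C@@H:9]1[CH:8]=[CH:1]2`

One class holds both reactions shown: taken from left to right as drawn, either one is a Diels-Alder reaction of a 2-pyrone with an alkyne.

The single change between the two reactions is the group on C8: an oxazol-2-yl group in the oxazol-2-yl member, a hydrogen atom in the hydrogen member. On the left-hand side of each reaction stand two molecules, the pyrone and an alkyne whose triple bond joins C8 and C1; the pyrone ring is drawn with double bonds between C4 and C5 and between C3 and C9. On the right-hand side stands one bridged bicyclic molecule with C4 and C9 as its bridgeheads. The right-hand side has two bonds that the left-hand side lacks: C9-C8 forms and C4-C1 forms. C9-C3 and C5-C4 each drop to a single bond, C3-C5 rises to a double bond, and C8-C1 is triple on the left-hand side and double on the right-hand side. No pair of atoms bonded on the left-hand side is parted on the right-hand side. The changed group stands directly on C8, an atom whose bonds change, on both sides: beside C1 on the left-hand side, beside C9 and C1 on the right-hand side. The oxazol-2-yl group is attached through the ring carbon between its oxygen and its nitrogen.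

Both reaction energies are defined alike: the difference between the separate, relaxed molecules of the two sides, with the left-hand side subtracted; a difference of 1.0 kcal/mol or less is too close to call; above that, the lower reaction energy is the more negative or less positive one; neither the kind of energy nor the medium changes: each number is an electronic reaction energy in the gas phase; the structures of reactants and products were optimised once, at B3LYP-D3(BJ)/def2-SVP, and both levels use them.

At B3LYP/def2-SVP the reaction energy of the oxazol-2-yl member is -34.4 kcal/mol and that of the hydrogen member -31.5 kcal/mol: a difference of 2.9 kcal/mol, and the oxazol-2-yl member lies lower.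

The oxazol-2-yl member's reaction energy at B3LYP-D3(BJ)/def2-SVP amounts to -42.3 kcal/mol, the hydrogen member's to -37.4 kcal/mol: a difference of 4.9 kcal/mol, and the oxazol-2-yl member lies lower.

The hydrogen member's reaction energy less the oxazol-2-yl member's equals the energy of an exchange on paper, in which the hydrogen member's reaction runs forwards and the oxazol-2-yl member's backwards.

On going from B3LYP/def2-SVP to B3LYP-D3(BJ)/def2-SVP the reaction energy of the oxazol-2-yl member shifts by -7.9 kcal/mol, the one of the hydrogen member by -5.9 kcal/mol; the difference reads +2.9 kcal/mol at B3LYP/def2-SVP and +4.9 kcal/mol at B3LYP-D3(BJ)/def2-SVP and so changes by 2.0 kcal/mol.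

For 533 pairs from 315 reactions of the class, a reaction energy shifts by 8.9 kcal/mol in the median, a difference by 1.1 kcal/mol (sizes only); eight in ten differences change by 2.3 kcal/mol at most; for the 419 pairs that can be ranked at B3LYP/def2-SVP, the ranking at B3LYP-D3(BJ)/def2-SVP is the same in 364, reversed in 4 and too close to call in 51; this pair is part of that count.

For one more pair from the class, estimate the difference at B3LYP-D3(BJ)/def2-SVP by the one at B3LYP/def2-SVP; eight times out of ten the two lie within 2.3 kcal/mol; of the 419 ranked pairs the ranking survives in 364; for a single reaction energy the median shift is 8.9 kcal/mol, two times the difference's 1.1 kcal/mol or more; agreement between the two settings is counted; the accuracy of either level is a separate matter.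

Held against that rule, this pair's difference changes by 2.0 kcal/mol, within the rule's 2.3 kcal/mol; at B3LYP/def2-SVP as at B3LYP-D3(BJ)/def2-SVP, the lower reaction energy belongs to the oxazol-2-yl member.

How often such an estimate holds was counted on some computed cases of the class; for further cases it may hold less often.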